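Question: for the ring closure `C[C:6](=[CH2:2])/[CH:8]=[CH:1]/C>>C[C:6]1=[CH:8][C@@H:1](C)[CH2:2]1`, how high is the barrier, and by how much does that number differ among the levels applied to one set of optimised structures?

Answer. Start with the bonds. C1-C2 forms, joining the two ends of the four-carbon chain C2, C6, C8, C1. C6-C2 drops to a single bond, C8-C1 drops to a single bond, and C6-C8 rises to a double bond. The open-chain reactant `[CH2:2]=[C:6](C)/[CH:8]=[CH:1]/C` carries one methyl group on C6 and one on C1. The product `C[C:6]1=[CH:8][C@@H:1](C)[CH2:2]1` keeps both methyl groups on these atoms. At the saddle point the reacting atoms form a ring of four atoms, made up of C1, C2, C6 and C8.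

The saddle point and the minima on both sides of it were optimised at B3LYP-D3(BJ)/def2-SVP. Each of the other levels enters as a single point on those structures. Two things are open. What barrier does each level assign to this step? What reaction energy does each level assign to it?

On conventions: the level is B3LYP-D3(BJ)/def2-SVP in the gas phase and the energies are given in electronic energy, unless something else is named; a barrier is counted from the minimum at the reactant end of the path.

For the barriers, keeping the structures of the saddle point and of the minima on both sides as B3LYP-D3(BJ)/def2-SVP gave them, the barrier in electronic energy above the minimum at the reactant end of the path in the gas phase is 42.5 kcal/mol at B3LYP-D3(BJ)/def2-SVP, 42.9 kcal/mol at B3LYP/def2-SVP, 44.0 kcal/mol at M06-2X/def2-TZVP and 42.8 kcal/mol at ωB97M-V/def2-TZVP.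

The reaction energies come next, in the same order of levels. The geometry's own level yields a 7.7 kcal/mol reaction energy in electronic energy between the minima at the two ends of the path at B3LYP-D3(BJ)/def2-SVP in the gas phase. The next level in the order yields a 7.7 kcal/mol reaction energy in electronic energy between the minima at the two ends of the path at B3LYP/def2-SVP//B3LYP-D3(BJ)/def2-SVP in the gas phase. The third entry is a 7.2 kcal/mol reaction energy in electronic energy between the minima at the two ends of the path at M06-2X/def2-TZVP//B3LYP-D3(BJ)/def2-SVP in the gas phase. The fourth entry is a 5.9 kcal/mol reaction energy in electronic energy between the minima at the two ends of the path at ωB97M-V/def2-TZVP//B3LYP-D3(BJ)/def2-SVP in the gas phase.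

What remains is the shift of the barrier against the geometry's own level, one level after another. As the calculation has it, going from B3LYP-D3(BJ)/def2-SVP to B3LYP/def2-SVP//B3LYP-D3(BJ)/def2-SVP, in electronic energy in the gas phase, moves the barrier, counted from the minimum at the reactant end of the path, by 0.4 kcal/mol, which counts as about the same. For the third level, going from B3LYP-D3(BJ)/def2-SVP to M06-2X/def2-TZVP//B3LYP-D3(BJ)/def2-SVP, in electronic energy in the gas phase, raises the barrier, counted from the minimum at the reactant end of the path, by 1.5 kcal/mol. For the fourth level, going from B3LYP-D3(BJ)/def2-SVP to ωB97M-V/def2-TZVP//B3LYP-D3(BJ)/def2-SVP, in electronic energy in the gas phase, moves the barrier, counted from the minimum at the reactant end of the path, by 0.3 kcal/mol, which counts as about the same.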